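Which bonds change in this step, and what can I say about its reaction energy?

Start with the groups in the drawing, `C/[N:3]=[C:1](\C)[O:6][C:2](=O)C(F)F>>C[N:3]([C:1](C)=[O:6])[C:2](=O)C(F)F`: N3 carries a methyl group, and C2, the carbonyl carbon of a difluoroacetyl group, is joined to O6.

As drawn, from left to right, this step is a Mumm rearrangement.

Let us take the left-hand molecule, `C/[N:3]=[C:1](\C)[O:6][C:2](=O)C(F)F`, slowly. Its drawn double bond lies between C1 and N3, and the link from C1 to O6 is single. C1 carries a methyl group of its own. The drawing also fixes the geometry of that double bond: the methyl group on N3 stands cis to the methyl group on C1 and trans to O6. Two fluorine atoms sit on the carbon next to C2.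

The right-hand molecule, `C[C:1](=[O:6])[N:3](C)[C:2](=O)C(F)F`, is an imide: N3 holds two acyl groups, an acetyl group built on C1 and the difluoroacetyl group built on C2. Each side of the arrow has one neutral molecule, and neither molecule has a ring.

Now compare the two drawings bond by bond. N3-C2 forms, and it is the one new bond on the product side. O6-C2 breaks. C1-O6 rises to a double bond, which makes O6 the carbonyl oxygen of the acetyl group. C1-N3 drops to a single bond.

In this class one molecule becomes another; the two reaction energies told here are taken between the reactant and the product, each at its lowest located minimum, as the product side's energy less the reactant side's; geometries, harmonic frequencies and energies are all computed at B3LYP-D3(BJ)/def2-SVP in the gas phase; 298.15 K, every species an ideal gas at 1 atm.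

The electronic reaction energy of this step, -20.5 kcal/mol, becomes -18.1 kcal/mol in free energy: the correction amounts to +2.4 kcal/mol.

The number of molecules stays the same, so translation and nearly all rotation carry over: the entropy term alone comes to +1.9 kcal/mol; the remaining +0.5 kcal/mol of the correction comes from zero-point energy and thermal enthalpy.

Over all 14,077 computed steps in which one molecule becomes another, whatever their class, none larger than 26 non-hydrogen atoms, around a median of 0.0 kcal/mol, four in five of the corrections lie from -1.7 kcal/mol to +2.8 kcal/mol; a step of an unknown class can go by its electronic reaction energy alone, give or take 2.8 kcal/mol.

In this one class 147 steps are counted: median correction +1.7 kcal/mol, four fifths of them between +1.0 kcal/mol and +2.3 kcal/mol; this step's own correction lies over that range.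

With the class known, add 1.7 kcal/mol to a further step's electronic reaction energy to get the one in free energy, with a margin of 0.7 kcal/mol (how far that range reaches from its median); neither margin says how accurate a reaction energy is at this level: each measures the spread of the correction.

On this step the coarser rule adds nothing: -20.5 kcal/mol against -18.1 kcal/mol computed, 2.4 kcal/mol apart, inside the coarser rule's margin of 2.8 kcal/mol.

With the class known, -20.5 kcal/mol plus 1.7 kcal/mol comes to -18.8 kcal/mol, which leaves 0.7 kcal/mol to the computed -18.1 kcal/mol, inside the class's margin of 0.7 kcal/mol; here the class's rule comes nearer; a step beyond the end of the class's range that lies nearer the median can still lie inside the class's margin, which is that range's longer side.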